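How high is the barrier of this step, and from which point should I count it?

Start with the drawing, before any energy: `[CH3:1][OH:3].N#Cc1ccc([C:8](C(F)F)=[O:4])cc1>>[CH2:1]=[O:3].N#Cc1ccc([C@@H:8](C(F)F)[OH:4])cc1`. On the left, the small alcohol carries H1 on C1 and H3 on O3. In the other molecule, C8 is double-bonded to O4 and also bears a difluoromethyl group and a benzene ring, and that ring has a cyano group para to C8. Reading across the arrow, H1-C1 breaks and H1-C8 forms, while O3-H3 breaks and H3-O4 forms. C1-O3 rises to a double bond, and C8-O4 drops to a single bond.

The step drawn here, read from left to right, is an uncatalysed transfer of two hydrogens from an alcohol to a carbonyl group.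

From these structures alone, the forecaster reasoned that detaching two hydrogens at once would be costly. It argued that the difluoromethyl group and the cyano group would pull electron density from C8. The forecaster concluded that both groups would make C8 a better hydride acceptor and would lower the barrier. Against that, the forecaster judged methanol a poor hydride donor. It thought that forming formaldehyde would be strongly unfavourable. The forecaster expected a barrier somewhat below that of a bare transfer from methanol to a carbonyl group. It also expected the reduction of the carbonyl partner to compensate only partly, and it concluded that the reaction should end uphill.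

Now for the calculation, where energies are given in electronic energy at ωB97M-V/def2-TZVP//B3LYP-D3(BJ)/def2-SVP in the gas phase and a barrier is counted from the separated molecules, unless something else is named. For this saddle point, the calculation finds a barrier of 30.4 kcal/mol above the separated molecules, in electronic energy at ωB97M-V/def2-TZVP//B3LYP-D3(BJ)/def2-SVP in the gas phase. The blind forecast of 33.0 kcal/mol for the barrier in electronic energy above the separated molecules at ωB97M-V/def2-TZVP//B3LYP-D3(BJ)/def2-SVP in the gas phase lies 2.6 kcal/mol over the calculated value.

Now to the second half of your question. The same saddle point also stands at a barrier of 36.4 kcal/mol above the complex of the two partners, in electronic energy at ωB97M-V/def2-TZVP//B3LYP-D3(BJ)/def2-SVP in the gas phase. Now look at the gap between the two zeros. Counted from the complex of the two partners the barrier in electronic energy at B3LYP-D3(BJ)/def2-SVP in the gas phase is 10.8 kcal/mol higher than counted from the separated molecules. The depth of the complex is no sharp number here: in a double-zeta basis close partners borrow each other's basis functions, and that lowers both the complex and the transition state by a few kcal/mol against the separated molecules.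

Next, keep the geometries and change the method of the energy. On the geometries optimised at B3LYP-D3(BJ)/def2-SVP, the saddle point's and those of the minima on both sides, the barrier in electronic energy above the separated molecules in the gas phase comes to 21.3 kcal/mol at B3LYP-D3(BJ)/def2-SVP, 30.1 kcal/mol at B3LYP/6-31G(d), 23.6 kcal/mol at PBE0-D3(BJ)/def2-TZVP, 29.9 kcal/mol at ωB97X-D/6-311+G(d,p) and 30.4 kcal/mol at ωB97M-V/def2-TZVP. To begin with, from B3LYP-D3(BJ)/def2-SVP to B3LYP/6-31G(d)//B3LYP-D3(BJ)/def2-SVP the barrier, counted from the separated molecules, rises by 8.8 kcal/mol; both barriers are in electronic energy in the gas phase. Next, from B3LYP-D3(BJ)/def2-SVP to PBE0-D3(BJ)/def2-TZVP//B3LYP-D3(BJ)/def2-SVP the barrier, counted from the separated molecules, rises by 2.3 kcal/mol; both barriers are in electronic energy in the gas phase. And finally, from B3LYP-D3(BJ)/def2-SVP to ωB97X-D/6-311+G(d,p)//B3LYP-D3(BJ)/def2-SVP the barrier, counted from the separated molecules, rises by 8.6 kcal/mol; both barriers are in electronic energy in the gas phase.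

Where does the step lead? The path ends with a reaction energy of 0.2 kcal/mol between the minima at the two ends of the path, in electronic energy at ωB97M-V/def2-TZVP//B3LYP-D3(BJ)/def2-SVP in the gas phase. It also shows a reaction energy of 3.2 kcal/mol between the minima at the two ends of the path, in electronic energy at B3LYP-D3(BJ)/def2-SVP in the gas phase. The two sides have a reaction energy of 1.7 kcal/mol between the separate, relaxed molecules of the two sides, in electronic energy at ωB97M-V/def2-TZVP//B3LYP-D3(BJ)/def2-SVP in the gas phase. The blind forecast of 5.0 kcal/mol for the reaction energy in electronic energy between the separate, relaxed molecules of the two sides at ωB97M-V/def2-TZVP//B3LYP-D3(BJ)/def2-SVP in the gas phase lies 3.3 kcal/mol over the calculated value.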